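`O[CH3:9].CC(=O)[N:7]=[C:1]=N`

Methanol carries a hydroxyl group on C9, which also holds H9 and two further hydrogens; its partner is a carbodiimide whose central carbon C1 stands between N7 and a terminal nitrogen bearing one hydrogen, and N7 bears an acetyl group. The reaction as drawn is `O[CH3:9].CC(=O)[N:7]=[C:1]=N>>[H]/N=[C:1](/[NH:7]C(C)=O)[CH2:9]O`. In this step, as in every member of its class, a carbon-carbon bond forms, a hydrogen-nitrogen bond forms, a carbon-hydrogen bond breaks and a carbon-nitrogen double bond becomes a single bond; the members are steps that start from two molecules, all from a public data set and recomputed here. The sorting looks at the changing bonds and at which of them share an atom, at nothing beyond in the molecules; the members hold up to 10 non-hydrogen atoms. C1 is joined by a double bond to each of its two nitrogens and bears no further substituent. N7 has two neighbours as drawn, C1 and the carbonyl carbon of the acetyl group, and it bears no hydrogen. In the step, C9-H9 breaks. C9-C1 forms and joins the methanol carbon to the central carbon of the carbodiimide. N7-H9 forms at the nitrogen that bears the acetyl group, and N7-C1 drops to a single bond. The reacting atoms C9, H9, N7 and C1 form a ring of four atoms at the saddle point. In the product, C1 bears a hydroxymethyl group, and N7 is an amide nitrogen bearing the former H9. Both barriers are electronic energies in the gas phase, counted from the separated molecules, on geometries from B3LYP-D3(BJ)/def2-SVP. At B3LYP-D3(BJ)/def2-SVP this step's barrier is 68.4 kcal/mol, at ωB97M-V/def2-TZVP 72.0 kcal/mol: a move by +3.6 kcal/mol. Among the 76 steps of its class computed alike the median move is +3.7 kcal/mol; between +1.5 kcal/mol and +6.8 kcal/mol lie eight of ten: this step lies inside that span. The barrier at B3LYP-D3(BJ)/def2-SVP with the class's median added came within 3.1 kcal/mol of the barrier at ωB97M-V/def2-TZVP in eight of ten or more of these steps: allow for as much on a next step of the class. On this step itself the barrier at B3LYP-D3(BJ)/def2-SVP lies 3.6 kcal/mol from the one at ωB97M-V/def2-TZVP; the median added brings it to 72.1 kcal/mol, 0.1 kcal/mol away: within the allowance. This step belongs to the 76 steps counted.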